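A: In `CC(=O)/[CH:3]=[N+:6](/C)[O-:4].CO[CH:9]=[CH2:7]>>CO[C@H:9]1[C@@H:3](C(C)=O)[N:6](C)[O:4][CH2:7]1`, which bonds are made and which are lost, and how high is the barrier to this step?

B: Two bonds have to be made, C3-C9 and O4-C7, and no bond breaks as drawn. C3-N6 drops to a single bond. C9-C7 drops to a single bond. N6-O4 is drawn single on both sides of the arrow, so we leave it aside for now.

Read the left side atom by atom. In the first molecule C3 carries one hydrogen and an acetyl group, and it is double-bonded to N6. N6 bears a formal plus charge, a methyl group and O4, and O4 bears a formal minus charge. The second molecule is a two-carbon alkene: C9 carries one hydrogen and a methoxy group, and C7 is a methylene end.

Now join them. C3 links to C9, the carbon with the methoxy group, and O4 links to C7, the methylene end. Walk around the product from O4: O4, C7, C9, C3, N6 and back to O4, a five-membered ring that holds one oxygen, one nitrogen and three carbons. The formal charges on N6 and O4 are gone in the product: N6 is a neutral nitrogen with three single bonds, to C3, O4 and its methyl group. The acetyl group stands on C3 and the methoxy group on C9, on neighbouring ring atoms, and neither group changes its own bonds. C3 and C9 are double-bonded carbons on the left and stereocentres on the right.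

Both new bonds belong to the same step and to a single saddle point. At that saddle point the reacting atoms form a ring of five atoms, and its shape is exo, with the acetyl carbonyl group s-trans to the reacting C3-N6 double bond. The question of height is a question about this one structure.

Each number in a solvent rests on single points at the gas-phase geometries, in electronic energy at B3LYP-D3(BJ)/def2-SVP, and is set against the gas phase; the barrier is counted from the complex of the two partners; up to 0.5 kcal/mol counts as about the same. The calculation finds a barrier of 20.6 kcal/mol in the gas phase for this step. In the conductor-like model acetonitrile raises the barrier by 0.9 kcal/mol and toluene raises it by 0.5 kcal/mol: the second counts as about the same as in the gas phase. In SMD acetonitrile raises the barrier by 0.5 kcal/mol and toluene raises it by 0.1 kcal/mol: both count as about the same as in the gas phase. Which of the two continuum models is used, the conductor-like one or SMD, moves the barrier by no more than 0.5 kcal/mol for either solvent. Charges are IAO charges. The labelled atoms are C3, N6 and O4 of the unit with the formal charges and C9 and C7 of the alkene: C3-C9 forms, O4-C7 forms, C3-N6 drops to a single bond, C9-C7 drops to a single bond, and N6-O4 is drawn single on both sides. At the transition state the labelled atoms bear 0.43 e less charge, signs aside, than at the reactant end of the path. Of every 100 steps computed alike whose labelled atoms bear over 0.10 e less charge, signs aside, at the transition state, acetonitrile in the conductor-like model lowers the barrier in 31, leaves it about the same in 37 and raises it in 32: this step is one of the 32 with the higher barrier; in SMD acetonitrile leaves this step's barrier about the same.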